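Both sides of this step carry the same benzothiazinone, a ring holding sulfur and nitrogen fused to benzene, and its carbonyl and dimethyl carbon stay untouched throughout. The cobalt stays on board too. Here is the step.

`[CoH:3]<-1(<-[P:1](C)(C)C)(<-[C-]#[O+])(<-[CH:5](=[CH2:4]1)CN1c2ccccc2SC(C)(C1=O)C)<-[C-]#[O+]>>[Co:3](<-[C-]#[O+])([C@@H:5](CN1C(C(C)(Sc2ccccc12)C)=O)[CH3:4])(<-[P:1](C)(C)C)<-[C-]#[O+]`

As drawn, the step is an insertion of an alkene into a cobalt-hydrogen bond that gives the branched alkyl. At the start Co3 bears trimethylphosphine and two carbon monoxide ligands. Co3 also holds the hydride H3 and, side-on, the alkene C5-C4, which hangs from the ring nitrogen through a methylene. Afterwards C5 sits on the metal as the alkyl carbon and C4 is a methyl group carrying the former H3. C4-H3 forms while Co3-H3 and Co3-C4 turn into an agostic contact. Both energies and geometries rest on a neural network potential, OrbMol v2; OrbMol v2 imitates ωB97M-V/def2-TZVPD, and a small network taught at this level on similar steps corrected both geometries and energies.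

The drawing leaves several things open. How does the alkene lie against the hydride before anything moves? At the start the alkene lies across the line from Co3 to H3, and at the transition state it is still partly turned. Where does the phosphine stand relative to the moving hydrogen? On Co3, P1 starts beside H3, and at the end it still stands beside H3. Does the metal let go of the new methyl group? At the end H3 and C4 are held by Co3 in an agostic contact that is not drawn. How many ligand layouts come into play? One arrangement of the ligands was computed. Which spin state do the points carry? The complex was computed as a singlet throughout. What of the rest of the molecule? No other reactive group of the molecule was tested.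

Now the lengths, starting at the metal. Co3-H3 is 1.47 Å at the outset, 1.48 Å at the top and 1.76 Å at the finish. Co3-C4 comes to 2.07 Å at the top, against 2.03 Å at the outset and 2.20 Å at the finish. C4-H3 is 1.62 Å at the top and 1.16 Å at the finish. On the carbon frame, C5-C4 comes to 1.42 Å at the top, against 1.41 Å at the outset and 1.50 Å at the finish, and Co3-C5 goes from 2.04 Å at the top to 1.96 Å at the finish. The angle C5-Co3-H3 is 84° at the top, and the angle Co3-H3-C4 is 83° at the top.

Then the energies. Barriers count from the starting form, as gas-phase electronic energy. The step asks for a climb of 12.4 kcal/mol to the saddle point. The barrier is that of one starting conformer. The end minus the start is 0.9 kcal/mol, too little to call one the lower. Electronic energies hold no zero-point energy, while a hydrogen moves in this step. The drawing fixed which carbon ends on cobalt, and the calculation did not choose it.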